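`CCC[C:3](CCC)=[O+:2][O-:8]`

Look first at C3, the carbon that reacts. You see two propyl groups on it and a double bond to O2. O2 carries a formal positive charge, and O8, bonded to O2 alone, carries a formal negative charge. Here is the step as drawn: `CCC[C:3](CCC)=[O+:2][O-:8]>>CCC[C:3]1(CCC)[O:2][O:8]1`. As drawn, from left to right, this step is a closure of a carbonyl oxide to a dioxirane. What changes? C3-O8 forms, and C3-O2 drops to a single bond. The product is a three-membered ring of one carbon and two oxygens, with no formal charge left.

How high should the climb be, judged from the structures alone? The forecaster reasoned that the pi bond would be partly broken at the transition state while the new sigma bond would be only partly formed. It expected strong diradical character at that point, and it judged this to be the source of the barrier. The two propyl groups should stabilise the zwitterionic reactant, and the forecaster expected a barrier somewhat above that of the unsubstituted parent.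

And the far end of the step? The forecaster reasoned that the ring should gain a full carbon-oxygen sigma bond. It expected the weak pi bond and the charge separation to go in exchange. The step should therefore run downhill, and the propyl groups should make the release of energy smaller than in the parent.

Now you need terms for the numbers. Unless something else is named, an energy here is an electronic energy at ωB97M-V/def2-TZVP on geometries from B3LYP-D3(BJ)/def2-SVP in the gas phase, and a barrier is counted from the reactant at its lowest located minimum.

So how high is the climb? The calculation gives a 21.9 kcal/mol barrier in electronic energy above the reactant at its lowest located minimum at ωB97M-V/def2-TZVP//B3LYP-D3(BJ)/def2-SVP in the gas phase. As for that climb, the blind forecast of 22.0 kcal/mol for the barrier in electronic energy above the reactant at its lowest located minimum at ωB97M-V/def2-TZVP//B3LYP-D3(BJ)/def2-SVP in the gas phase was 0.1 kcal/mol too high, which counts as a hit.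

From where do you count? A second starting point lies on the path itself, and it gives a 20.6 kcal/mol barrier in electronic energy above the minimum at the reactant end of the path at ωB97M-V/def2-TZVP//B3LYP-D3(BJ)/def2-SVP in the gas phase.

Now change the method behind the energy. Keeping the structures of the saddle point and of the minima on both sides as B3LYP-D3(BJ)/def2-SVP gave them, the barrier in electronic energy above the reactant at its lowest located minimum in the gas phase is 24.7 kcal/mol at B3LYP-D3(BJ)/def2-SVP, 23.3 kcal/mol at B3LYP-D3(BJ)/6-31G(d), 23.3 kcal/mol at B3LYP-D3(BJ)/def2-TZVP, 24.8 kcal/mol at M06-2X/6-31G(d) and 21.9 kcal/mol at ωB97M-V/def2-TZVP. Set each against the geometry's own level, one by one. Going from B3LYP-D3(BJ)/def2-SVP to B3LYP-D3(BJ)/6-31G(d)//B3LYP-D3(BJ)/def2-SVP, in electronic energy in the gas phase, lowers the barrier, counted from the reactant at its lowest located minimum, by 1.4 kcal/mol. Likewise, going from B3LYP-D3(BJ)/def2-SVP to B3LYP-D3(BJ)/def2-TZVP//B3LYP-D3(BJ)/def2-SVP, in electronic energy in the gas phase, lowers the barrier, counted from the reactant at its lowest located minimum, by 1.4 kcal/mol. With the functional changed, going from B3LYP-D3(BJ)/def2-SVP to M06-2X/6-31G(d)//B3LYP-D3(BJ)/def2-SVP, in electronic energy in the gas phase, moves the barrier, counted from the reactant at its lowest located minimum, by 0.1 kcal/mol, which counts as about the same.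

What does a surrounding continuum do to the climb? Going from the gas phase to a conductor-like polarizable continuum model of acetonitrile at B3LYP-D3(BJ)/def2-SVP, in electronic energy, moves the barrier, counted from the reactant at its lowest located minimum, by 0.4 kcal/mol, which counts as about the same. With a second model of that solvent, going from the gas phase to the SMD (solvation model based on density) continuum model of acetonitrile at B3LYP-D3(BJ)/def2-SVP, in electronic energy, moves the barrier, counted from the reactant at its lowest located minimum, by 0.7 kcal/mol, which counts as about the same. For the other solvent, going from the gas phase to a conductor-like polarizable continuum model of toluene at B3LYP-D3(BJ)/def2-SVP, in electronic energy, moves the barrier, counted from the reactant at its lowest located minimum, by 0.3 kcal/mol, which counts as about the same, and going from the gas phase to the SMD (solvation model based on density) continuum model of toluene at B3LYP-D3(BJ)/def2-SVP, in electronic energy, moves the barrier, counted from the reactant at its lowest located minimum, by 0.3 kcal/mol, which counts as about the same.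

Where does the step lead? The step has a -24.1 kcal/mol reaction energy in electronic energy between the minima at the two ends of the path at ωB97M-V/def2-TZVP//B3LYP-D3(BJ)/def2-SVP in the gas phase. It also has a -20.1 kcal/mol reaction energy in electronic energy between the minima at the two ends of the path at B3LYP-D3(BJ)/def2-SVP in the gas phase. The two sides show a -22.9 kcal/mol reaction energy in electronic energy between the separate, relaxed molecules of the two sides at ωB97M-V/def2-TZVP//B3LYP-D3(BJ)/def2-SVP in the gas phase. The blind forecast of -20.0 kcal/mol for the reaction energy in electronic energy between the separate, relaxed molecules of the two sides at ωB97M-V/def2-TZVP//B3LYP-D3(BJ)/def2-SVP in the gas phase was 2.9 kcal/mol too high.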